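Four bonds are at stake in `O=CC1(C=O)CC(=[S:6])C1.CC(C)[C:4](=[O:8])[O:9][OH:7]>>O=CC1(C=O)CC(=[S:6]=[O:7])C1.CC(C)[C:4]([OH:8])=[O:9]`. S6-O7 and H7-O8 form, while O7-H7 and O7-O9 break. O7 passes from the peracid to S6, and H7 passes from O7 to O8. In the acid that remains, C4-O8 drops to a single bond and O9-C4 gains double-bond character.

The step drawn here, read from left to right, is an oxidation of a thiocarbonyl compound at sulfur to a sulfine (a thiocarbonyl oxide) by a peracid.

All of these changes meet at one saddle point. How high does it lie? Which kind of energy is being quoted, and from which starting point is it counted?

The first answer needs a convention. The level is ωB97M-V/def2-TZVP//B3LYP-D3(BJ)/def2-SVP in the gas phase, the energies are given in electronic energy and a barrier is counted from the separated molecules, unless something else is named. The step has a barrier of 17.6 kcal/mol in electronic energy above the separated molecules at ωB97M-V/def2-TZVP//B3LYP-D3(BJ)/def2-SVP in the gas phase.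

What happens once the vibrations enter? Starting from the bare electronic energy, the next kind of energy adds the zero-point term. The step now has a barrier of 17.2 kcal/mol in electronic energy with zero-point energy above the separated molecules at ωB97M-V/def2-TZVP//B3LYP-D3(BJ)/def2-SVP in the gas phase.

Thermal terms then lead on to the enthalpy. The same saddle point shows a barrier of 17.3 kcal/mol in enthalpy above the separated molecules at ωB97M-V/def2-TZVP//B3LYP-D3(BJ)/def2-SVP in the gas phase.

Next comes the free energy. The free energy of activation is the difference in Gibbs energy between the saddle point and its starting state, at a given temperature and standard state. The step carries a barrier of 29.0 kcal/mol in free energy (harmonic, 1 atm) above the separated molecules at ωB97M-V/def2-TZVP//B3LYP-D3(BJ)/def2-SVP in the gas phase.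

How are the lowest vibrations treated? That treatment is a choice of its own, and the alternative gives a barrier of 30.5 kcal/mol in free energy (low modes after Grimme, 1 atm) above the separated molecules at ωB97M-V/def2-TZVP//B3LYP-D3(BJ)/def2-SVP in the gas phase.

What does the standard state change? The calculation has a barrier of 27.1 kcal/mol in free energy (harmonic, 1 M) above the separated molecules at ωB97M-V/def2-TZVP//B3LYP-D3(BJ)/def2-SVP in the gas phase. Beside it stands a barrier of 28.7 kcal/mol in free energy (low modes after Grimme, 1 M) above the separated molecules at ωB97M-V/def2-TZVP//B3LYP-D3(BJ)/def2-SVP in the gas phase.

Up to here, every barrier has stood on the separated molecules. The two partners can also meet first and form a complex, and that complex is the minimum at the reactant end of the path. What does the barrier look like from there?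

The step has a barrier of 26.2 kcal/mol in electronic energy above the complex of the two partners at ωB97M-V/def2-TZVP//B3LYP-D3(BJ)/def2-SVP in the gas phase. Beside it stands a barrier of 23.8 kcal/mol in free energy (low modes after Grimme, 1 atm) above the complex of the two partners at ωB97M-V/def2-TZVP//B3LYP-D3(BJ)/def2-SVP in the gas phase.

How far apart do the two zeros lie? Counted from the complex of the two partners the barrier in electronic energy at B3LYP-D3(BJ)/def2-SVP in the gas phase is 14.8 kcal/mol higher than counted from the separated molecules. One caution: in a basis of this size each partner borrows the other's basis functions once the two are close, which lowers the complex and the transition state by a few kcal/mol against the separated molecules (basis-set superposition).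

Where does the step lead?

The step has a reaction energy that comes to -50.0 kcal/mol in electronic energy between the minima at the two ends of the path at ωB97M-V/def2-TZVP//B3LYP-D3(BJ)/def2-SVP in the gas phase.

The path shows a reaction energy that comes to -39.0 kcal/mol in electronic energy between the minima at the two ends of the path at B3LYP-D3(BJ)/def2-SVP in the gas phase.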